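Start with what sits on the reacting atoms, and read it off this drawing: `COC(=O)Oc1cccc([C:4]#[N+:5][S-:3])c1.[CH:9]#[CH:1]>>COC(=O)Oc1cccc(-[c:4]2[n:5][s:3][cH:1][cH:9]2)c1`. As drawn, from left to right, this step is a 1,3-dipolar cycloaddition of a nitrile sulfide to an alkyne.

What sits on C4? A benzene ring, bonded to it directly, and that ring holds a methyl carbonate group, joined through oxygen, meta to C4. C4 is triple-bonded to N5, which carries a formal positive charge. N5 is bonded to S3, which carries a formal negative charge and has no other neighbour. And the partner, `[CH:9]#[CH:1]`? That is acetylene: C9 and C1 are joined by a triple bond, and each carries one hydrogen and no other group. Acetylene is symmetric as drawn, so the labels C9 and C1 only tell its two ends apart.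

Which bonds must form? Two of them: C4-C9 at the carbon end of the reactant, and S3-C1 at its sulfur end. Now look at the product, `COC(=O)Oc1cccc(-[c:4]2[cH:9][cH:1][s:3][n:5]2)c1`. It carries a five-membered ring, and you can read that ring off the labels as C4, N5, S3, C1, C9. The drawing shows no formal charge on N5 or S3 any more. C4-N5, drawn as a triple bond in the reactant, is a ring bond in the product, and C9-C1, drawn as a triple bond in acetylene, is a ring bond there too.

Nothing was optimised in a solvent model: the gas-phase geometries are kept, and the energy in such a model is computed on them as they are; a barrier is counted from the separated molecules; barriers are told in electronic energy, at B3LYP-D3(BJ)/def2-SVP. This step's barrier is 5.3 kcal/mol in the gas phase and 6.8 kcal/mol in a conductor-like polarizable continuum model of toluene: a change of +1.5 kcal/mol. Among the steps counted for the class, 413 in all, the same change of medium shifts the barrier by +1.3 kcal/mol in the median, and by +1.0 kcal/mol to +2.0 kcal/mol in eight of ten; this step belongs to those counted and lies within that span. For a further step that belongs to this class, add 1.3 kcal/mol to its barrier in the gas phase to estimate the one in the conductor-like model of toluene, the margin being 0.7 kcal/mol (so far does the span reach from its median); the margin is on the shift alone, not on how true the continuum model is; the margin of this class is larger than half of its median shift (0.7 kcal/mol against 1.3 kcal/mol): in eight of ten counted steps the barrier shifts the same way, by +1.0 kcal/mol at one end and +2.0 kcal/mol at the other. Worked through for this step, 5.3 kcal/mol plus 1.3 kcal/mol equals 6.6 kcal/mol; in the conductor-like model of toluene the calculation finds 6.8 kcal/mol, so that 0.2 kcal/mol lies between the two, inside the margin; with nothing added the gap would be 1.5 kcal/mol.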